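The bonds to be made and broken are read off the labels of `O=[c:5]1[o:6][n:7][c:2](-[c:4]2ccc(Cl)o2)[o:1]1>>O=[C:5]=[O:6].Clc1cc[c:4]([N:7]=[C:2]=[O:1])o1`. As drawn, from left to right, this step is a loss of carbon dioxide from a dioxazolone to an isocyanate (the Lossen type). One bond has to be made, C4-N7, and three have to be broken: C4-C2, N7-O6 and C5-O1. One molecule goes in and two come out.

The reactant `O=[c:5]1[o:6][n:7][c:2](-[c:4]2ccc(Cl)o2)[o:1]1` carries two five-membered rings joined by a single bond. One is the dioxazolone, the other a furan with a chlorine atom on it. In the dioxazolone, C5 is the carbonyl carbon: it bears an oxygen outside the ring and is bonded to O1 and O6 inside it. O6 links C5 to N7, and O1 links C5 to C2. N7 bears no substituent of its own, and its two ring neighbours are O6 and C2. C2 bears the furan through C4, a furan carbon next to the furan oxygen. The chlorine stands on the other carbon next to that furan oxygen.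

Breaking C5-O1 and N7-O6 cuts the dioxazolone into two parts. C5, its outside oxygen and O6 leave as carbon dioxide, `O=[C:5]=[O:6]`, and O6-C5 rises to a double bond. The other part is the isocyanate `[O:1]=[C:2]=[N:7][c:4]1ccc(Cl)o1`. Its new bond is C4-N7, which puts the furan on nitrogen, and C2-O1 rises to a double bond, with C2 now bearing N7 and O1 and no carbon substituent. The chlorine and the furan ring appear unchanged in the product.

Counted from the reactant at its lowest located minimum: electronic energies, gas phase, geometries from B3LYP-D3(BJ)/def2-SVP throughout. This step's barrier reads 48.1 kcal/mol at M06-2X/def2-TZVP and 43.3 kcal/mol at ωB97M-V/def2-TZVP, a move by -4.8 kcal/mol. Eight of ten of the 132 steps of its class computed alike show a move between -4.8 kcal/mol and -3.6 kcal/mol, with a median of -4.2 kcal/mol: this step lies at the lower edge of that span. What to allow for on a next step of this class computed alike: 0.6 kcal/mol around the barrier at M06-2X/def2-TZVP with the class's median added, as in eight of ten or more of these steps. This step's own sum, 43.9 kcal/mol, misses its barrier at ωB97M-V/def2-TZVP by 0.6 kcal/mol: within the allowance.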